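`COC[C:2](=[C:1]=[O:7])[C:10](C)=[O:3].C[C:9]#[CH:8]>>COC[c:2]1[c:1](=[O:7])[cH:8][c:9](C)[o:3][c:10]1C`

`CC(C)[C:2]([C:10](C)=[O:3])=[C:1]=[O:7].C[C:9]#[CH:8]>>CC(C)[c:2]1[c:10](C)[o:3][c:9](C)[cH:8][c:1]1=[O:7]`

One class holds both reactions shown: taken from left to right as drawn, either one is a [4+2] cycloaddition of an alpha-oxoketene with an alkyne to a 4H-pyran-4-one.

The methoxymethyl member and the isopropyl member share the same alkyne, with a terminal carbon C8 bearing hydrogen and an internal carbon C9 bearing a methyl group. They also share the reacting frame of the other molecule: the ketene carbon C1, doubly bonded to O7 and to C2, and an acetyl group on C2 whose carbonyl carbon C10 carries O3. The left-hand side of each reaction holds these two separate molecules. The right-hand side holds one molecule with a six-membered ring. Its ring atoms, in sequence, are O3, C9, C8, C1, C2 and C10, and O7 stands outside the ring on C1. Two bonds form in both members: O3-C9 and C1-C8. No pair of atoms bonded on the left-hand side is parted on the right-hand side. O3-C10 drops to a single bond, C2-C1 drops to a single bond, and C9-C8, triple on the left-hand side, is double on the right-hand side. C10-C2 rises to a double bond. The one group changed is the substituent on C2: the methoxymethyl member carries a methoxymethyl group there, joined through its methylene carbon, and the isopropyl member carries an isopropyl group, joined through its central carbon. On both sides of each reaction this group stands on C2, an atom whose bonds change, next to C1 and C10.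

In the solvent model no structure is relaxed again: reactants and products stand as optimised in the gas phase; the reaction energies compared are electronic ones, from the single level B3LYP-D3(BJ)/def2-SVP; which member has the lower, that is the more negative, reaction energy is said only for differences above 1.0 kcal/mol; for both members the reaction energy is taken between the separate, relaxed molecules of the two sides, right-hand side less left-hand side. The methoxymethyl member has a reaction energy of -64.9 kcal/mol in the gas phase, the isopropyl member one of -63.4 kcal/mol: the methoxymethyl member is lower in reaction energy by 1.5 kcal/mol. In a conductor-like polarizable continuum model of toluene, -64.1 kcal/mol is computed as the reaction energy of the methoxymethyl member, -62.6 kcal/mol as that of the isopropyl member; the difference comes to 1.5 kcal/mol, and the lower value belongs to the methoxymethyl member. Run the isopropyl member's reaction forwards and the methoxymethyl member's backwards, on paper: the energy of that exchange is the isopropyl member's reaction energy less the methoxymethyl member's. As the medium changes, the methoxymethyl member's reaction energy shifts by +0.8 kcal/mol, the isopropyl member's by +0.8 kcal/mol: the difference stays at +1.5 kcal/mol, the same to the tenth. In this class, where 333 pairs of 229 reactions are counted, by size, reaction energies shift by 0.6 kcal/mol in the median and differences change by 0.2 kcal/mol; eight in ten differences change by no more than 0.5 kcal/mol; a lower member is named in the gas phase in 217 pairs; in the conductor-like model of toluene that member stays lower in 207, gives way in none, and the call is too close in 10; this pair was itself counted. For a pair of the class that was not counted, carry the difference in the gas phase over unchanged; eight times out of ten the difference in the conductor-like model of toluene lies within 0.5 kcal/mol of that; the ranking is kept in 207 of 217 ranked pairs; one reaction energy alone shifts by 0.6 kcal/mol in the median, at least double the 0.2 kcal/mol of a difference; whether the continuum model is right in itself, these counts do not say. The rule holds exactly here: the difference is the same to the tenth at both settings; the methoxymethyl member stays the lower member, in the gas phase and in the conductor-like model of toluene.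

How often such an estimate holds was counted on some computed cases of the class; for further cases it may hold less often.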